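Exam question: follow the step `[N-:9]=[N+:1]=[O:7].C[C:8](CO)=[CH2:2]>>C[C@@:8]1(CO)[O:7][N:1]=[N:9][CH2:2]1` from the reactant end of its path to the product end, and state where the transition state lies and how high it stands.

As drawn, from left to right, this step is a 1,3-dipolar cycloaddition of nitrous oxide to an alkene.

The answer begins at the reactant end, with the structures. The chain `[N-:9]=[N+:1]=[O:7]` has three atoms: N9 at one terminus with a formal negative charge, N1 in the middle with a formal positive charge, and O7 at the other terminus, with a double bond from N1 to each of them. The alkene `C[C:8](CO)=[CH2:2]` holds one carbon-carbon double bond, C8-C2. C2 is a methylene end, and C8 carries a methyl group and a hydroxymethyl group.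

The product `C[C@@:8]1(CO)[O:7][N:1]=[N:9][CH2:2]1` is a ring of five atoms, which run C8, O7, N1, N9, C2 around the ring. In that ring, C8 is bonded to O7 and to C2 and keeps its methyl and hydroxymethyl groups, while C2 is bonded to N9. The two termini of the chain are thus joined to the two alkene carbons, the oxygen terminus to the substituted carbon and the nitrogen terminus to the methylene end. Two bonds form, O7-C8 and N9-C2. As drawn, O7-N1 drops to a single bond and C8-C2 drops to a single bond, and the ring has a double bond between N1 and N9.

Unless something else is named, an energy here is an electronic energy at B3LYP-D3(BJ)/def2-SVP in the gas phase and a barrier is counted from the complex of the two partners. The bond orders are of Wiberg's kind, in the IAO basis.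

The atom pairs to look at are O7 with C8 and N9 with C2, each pair joined by one of the new bonds in the product. In the calculation, 3% of the way along the stretch of the path in which the bonds change, the electronic energy at B3LYP-D3(BJ)/def2-SVP in the gas phase lies 14.4 kcal/mol above the complex of the two partners; O7-C8 measures 2.47 Å (bond order 0.05), N9-C2 measures 2.44 Å (0.06).

Where does the transition state lie? In the computed profile, 44% of the stretch of the path in which the bonds change lies before the transition state.

How high does the transition state stand? The climb to it comes out as a barrier that comes to 26.4 kcal/mol above the complex of the two partners, in electronic energy at B3LYP-D3(BJ)/def2-SVP in the gas phase. Beside it stands a barrier that comes to 30.6 kcal/mol above the complex of the two partners, in electronic energy at ωB97M-V/def2-TZVP//B3LYP-D3(BJ)/def2-SVP in the gas phase.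

Is that transition state early or late? Judged by how far the bond changes have come at the transition state, 39% on average (under 40% early, over 60% late), the transition state is early; the per cent of the stretch says where it lies on the way, which is another measure.

As computed, the path runs in one stage.

Then the bonds to look at are O7-C8 and N9-C2. Along the computed path, 77% of the way along the stretch of the path in which the bonds change, the electronic energy at B3LYP-D3(BJ)/def2-SVP in the gas phase lies 13.5 kcal/mol above the complex of the two partners; O7-C8 measures 1.83 Å (bond order 0.63), N9-C2 measures 1.65 Å (0.85).

From the point at 77% of that stretch the energy has 18.3 kcal/mol yet to fall to the minimum at the product end of the path. The calculation finds a reaction energy of -4.8 kcal/mol between the minima at the two ends of the path, in electronic energy at B3LYP-D3(BJ)/def2-SVP in the gas phase.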